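`[N-:7]=[N+:5]=[O:9].C/[CH:8]=[CH:2]/C1OCCO1`

I start with the ring. Five reacting atoms close on each other: O9, N5 and N7 from `[N-]=[N+]=O`, and C8 and C2 from the double bond of `C/C=C/C1OCCO1`. I write the step down: `[N-:7]=[N+:5]=[O:9].C/[CH:8]=[CH:2]/C1OCCO1>>C[C@H:8]1[O:9][N:5]=[N:7][C@@H:2]1C1OCCO1`. O9 is one end of the three-atom chain. N7 is the other end. N5 stands between them and takes on no new partner. O9-C8 forms on the carbon with the methyl group. N7-C2 forms on the carbon with the varied group. C8-C2 drops to a single bond. O9-N5 drops to a single bond. That is the ring, closed.

Now the second reaction: `[N-:7]=[N+:5]=[O:9].C/[CH:8]=[CH:2]/CC#N>>C[C@@H:8]1[O:9][N:5]=[N:7][C@H:2]1CC#N`. The methyl group on C8 stays. The three-atom partner stays. One thing differs, the group on C2. The 1,3-dioxolan-2-yl group is a ring of five atoms with two oxygens in it. The cyanomethyl group is a methylene end carrying a cyano group. C2 is an end of the new bond N7-C2. The change sits right on an atom that gains a bond. C8, its neighbour, is an end of the other new bond.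

What does this swap do to the barrier? What does it do to N7-C2? What does it do to O9-C8, one atom away?

I need energies now: unless something else is named, barriers are counted from the separated molecules and given in electronic energy, in the gas phase, at ωB97M-V/def2-TZVP//B3LYP-D3(BJ)/def2-SVP. The calculation finds that going from the cyanomethyl member to the 1,3-dioxolan-2-yl member lowers the barrier in electronic energy above the separated molecules at ωB97M-V/def2-TZVP//B3LYP-D3(BJ)/def2-SVP in the gas phase by 1.9 kcal/mol, from 29.3 kcal/mol to 27.4 kcal/mol.

Next I look at the two transition states, one member at a time. I fix my terms: the bond orders are of Wiberg's kind, in the IAO basis and the charges are IAO charges, at B3LYP-D3(BJ)/def2-SVP. I begin with the cyanomethyl group on C2. The transition state of the cyanomethyl member is central. I turn to the ring group on C2. The transition state of the 1,3-dioxolan-2-yl member is early.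

I take the bonds in turn. N7-C2 comes up now, the bond on the changed carbon. Then O9-C8, on its neighbour. How long is each one at the saddle point? What charge sits on each of the four atoms at their ends? The two members are about the same in the O9-C8 distance, the N7-C2 distance, the charge on O9, the charge on N7, the charge on C8 and the charge on C2, all at the transition state.

Where does each step end? Both end in the closed ring, with N5 and N7 joined by a double bond. Computed for those closed rings, the reaction energy in electronic energy between the separate, relaxed molecules of the two sides at ωB97M-V/def2-TZVP//B3LYP-D3(BJ)/def2-SVP in the gas phase for the 1,3-dioxolan-2-yl member, -15.0 kcal/mol, is lower than that for the cyanomethyl member, -12.6 kcal/mol.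

I return to the two barriers once again, now from the calculation that gave the geometries: the barrier in electronic energy above the separated molecules at B3LYP-D3(BJ)/def2-SVP in the gas phase for the 1,3-dioxolan-2-yl member, 22.2 kcal/mol, is lower than that for the cyanomethyl member, 23.8 kcal/mol.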